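Notes to self on the trifluoromethyl nitrile oxide plus fluorocyclohexenone step. What the forecaster could see: the two drawn reactants, the drawn product, the list of bonds that change, and the method that the barrier was asked for. What it could not see: any energy, any distance, any bond order from the calculation.

The structures as drawn, for my own orientation: `FC(F)(F)[C:4]#[N+:2][O-:3].O=C1CCC[CH:8]=[C:1]1F>>O=C1CCC[C@H:8]2[C:4](C(F)(F)F)=[N:2][O:3][C@@:1]12F`. To fix the names, partner A is `[O-:3][N+:2]#[C:4]C(F)(F)F`, which bears N2, O3 and C4, and partner B is `O=C1CCC[CH:8]=[C:1]1F`, which bears C1 and C8. Two bonds form, C4-C8 and O3-C1. The product has a new five-membered ring fused to the six-membered ketone ring. C1 carries the fluorine and sits next to the carbonyl carbon. C8 carries a hydrogen.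

Now the forecast, in brief. The forecaster reasoned that the carbon end of the dipole would attack the enone's beta carbon, which it thought the electrophilic and more open end. It expected the oxygen to close later onto the alpha carbon, since that carbon should become a fully substituted centre. The carbon-carbon contact was therefore expected to be the shorter of the two at the saddle point. For the barrier, the forecaster thought both partners electron-poor, so that no good electronic match should exist between them. It expected the usual height for this kind of cycloaddition from a reactant complex, and it reasoned that the mismatch would push the value up somewhat. The forecaster judged the reaction strongly exothermic, and it concluded that the transition state should come early, with both forming bonds still long.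

On to the calculation, geometry to begin with. At the saddle point the reacting atoms form a ring of five atoms. The optimised structure has a C4-C8 distance of 2.14 Å at the transition state. On that carbon-carbon contact: the forecast of 2.15 Å for C4-C8 was 0.01 Å too long, which counts as a hit. For the contact from oxygen to the fluorinated carbon I note an O3-C1 distance of 2.53 Å. The forecast of 2.55 Å for O3-C1 was 0.02 Å too long, which counts as a hit. For scale, the same two bonds end up at a C4-C8 distance of 1.51 Å at the product end of the path and an O3-C1 distance of 1.42 Å.

How far have the bonds come? A convention to keep in mind: charges are IAO charges and bond orders are Wiberg bond orders in the IAO basis, at B3LYP-D3(BJ)/def2-SVP. In bond-order terms, C4-C8 has made 32% of its change in bond order at the transition state, and O3-C1 has made 15% of its change in bond order. Averaged, the two forming bonds have made 24% of their change in bond order on average. Regarding the place of the saddle point on the path, the blind forecast that the transition state would be early holds: this is an early transition state.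

Two side notes before the energies. On the frontier orbitals, the gap from the HOMO of partner A to the LUMO of partner B at B3LYP-D3(BJ)/def2-SVP, 6.6 eV, is larger than the gap from the HOMO of partner B to the LUMO of partner A at B3LYP-D3(BJ)/def2-SVP, 6.0 eV. On charge flow, partner A has taken up 0.07 e of charge at the transition state.

Energies. The convention for these notes: what follows is electronic energy at ωB97M-V/def2-TZVP on geometries from B3LYP-D3(BJ)/def2-SVP in the gas phase wherever nothing else is named, with each barrier counted from the complex of the two partners. The splitting into distortion and interaction is worth copying down whole: the 17.6 kcal/mol of electronic energy to distort partner A, the 5.0 kcal/mol of electronic energy to distort partner B and the electronic interaction energy of -15.5 kcal/mol between them add up to the barrier of 7.1 kcal/mol in electronic energy above the separated molecules at B3LYP-D3(BJ)/def2-SVP in the gas phase. From end to end the path has a reaction energy in electronic energy between the minima at the two ends of the path at ωB97M-V/def2-TZVP//B3LYP-D3(BJ)/def2-SVP in the gas phase that comes to -52.7 kcal/mol. Other functionals on the same geometry give, for instance, a 14.4 kcal/mol barrier in electronic energy above the complex of the two partners at B3LYP-D3(BJ)/def2-TZVP//B3LYP-D3(BJ)/def2-SVP in the gas phase. A further one gives a 16.4 kcal/mol barrier in electronic energy above the complex of the two partners at M06-2X/6-31G(d)//B3LYP-D3(BJ)/def2-SVP in the gas phase. The number that was asked for is a 16.7 kcal/mol barrier in electronic energy above the complex of the two partners at ωB97M-V/def2-TZVP//B3LYP-D3(BJ)/def2-SVP in the gas phase. Set against it, the blind forecast of 13.0 kcal/mol for the barrier in electronic energy above the complex of the two partners at ωB97M-V/def2-TZVP//B3LYP-D3(BJ)/def2-SVP in the gas phase was 3.7 kcal/mol too low.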